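Start with the two molecules as drawn. In `C[C:7]#[N+:4][O-:9]` a methyl group sits on C7, C7 is triply bonded to the positively charged N4, and N4 carries the negatively charged O9. In `CO/[CH:2]=[CH:3]/[N+](=O)[O-]` the double bond C3-C2 has a methoxy group on C2 and a nitro group on C3, on opposite sides of the double bond. The product `CO[C@H:2]1[O:9][N:4]=[C:7](C)[C@@H:3]1[N+](=O)[O-]` is a five-membered ring. To get there, C7-C3 forms and O9-C2 forms, so the oxygen end of the first molecule ends up on the carbon that bears the methoxy group, and the methyl-bearing carbon ends up next to the nitro group. C7-N4 drops to a double bond and C3-C2 drops to a single bond. At the saddle point the reacting atoms form a ring of five atoms.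

For somebody planning this cycloaddition, the questions are plain ones. How high is the barrier, and what energy does ring closure give back? And how does the answer depend on the level at which the energy is evaluated, when the structures themselves are left as they were optimised?

One convention before any number: unless something else is named, an energy here is an electronic energy at B3LYP-D3(BJ)/def2-SVP in the gas phase, and a barrier is counted from the separated molecules. The saddle point and the minima were optimised at that level, and there the calculation finds a barrier of 6.1 kcal/mol in electronic energy above the separated molecules at B3LYP-D3(BJ)/def2-SVP in the gas phase. Ring closure comes with a -40.5 kcal/mol reaction energy in electronic energy between the separate, relaxed molecules of the two sides at B3LYP-D3(BJ)/def2-SVP in the gas phase.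

Every other level is a single point on those structures. The same name without its added correction term comes next, with a barrier of 12.7 kcal/mol in electronic energy above the separated molecules at B3LYP/def2-SVP//B3LYP-D3(BJ)/def2-SVP in the gas phase. Against the starting value, in electronic energy in the gas phase, the change from B3LYP-D3(BJ)/def2-SVP to B3LYP/def2-SVP//B3LYP-D3(BJ)/def2-SVP raises the barrier, counted from the separated molecules, by 6.5 kcal/mol. The reaction itself comes out as a -34.6 kcal/mol reaction energy in electronic energy between the separate, relaxed molecules of the two sides at B3LYP/def2-SVP//B3LYP-D3(BJ)/def2-SVP in the gas phase.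

Keeping the basis set and changing the other part of the name gives a barrier of 6.5 kcal/mol in electronic energy above the separated molecules at PBE0-D3(BJ)/def2-SVP//B3LYP-D3(BJ)/def2-SVP in the gas phase. Here in electronic energy in the gas phase, the change from B3LYP-D3(BJ)/def2-SVP to PBE0-D3(BJ)/def2-SVP//B3LYP-D3(BJ)/def2-SVP moves the barrier, counted from the separated molecules, by 0.3 kcal/mol, which counts as about the same. The product side shows a -46.6 kcal/mol reaction energy in electronic energy between the separate, relaxed molecules of the two sides at PBE0-D3(BJ)/def2-SVP//B3LYP-D3(BJ)/def2-SVP in the gas phase.

Two levels remain, both with the other basis set. One of them yields a barrier of 13.6 kcal/mol in electronic energy above the separated molecules at ωB97X-D/def2-TZVP//B3LYP-D3(BJ)/def2-SVP in the gas phase, and in electronic energy in the gas phase, the change from B3LYP-D3(BJ)/def2-SVP to ωB97X-D/def2-TZVP//B3LYP-D3(BJ)/def2-SVP raises the barrier, counted from the separated molecules, by 7.4 kcal/mol. Its value for the ring closure is a -42.0 kcal/mol reaction energy in electronic energy between the separate, relaxed molecules of the two sides at ωB97X-D/def2-TZVP//B3LYP-D3(BJ)/def2-SVP in the gas phase. The other has a barrier of 10.5 kcal/mol in electronic energy above the separated molecules at ωB97M-V/def2-TZVP//B3LYP-D3(BJ)/def2-SVP in the gas phase, along with a -47.9 kcal/mol reaction energy in electronic energy between the separate, relaxed molecules of the two sides at ωB97M-V/def2-TZVP//B3LYP-D3(BJ)/def2-SVP in the gas phase. For this last one, in electronic energy in the gas phase, the change from B3LYP-D3(BJ)/def2-SVP to ωB97M-V/def2-TZVP//B3LYP-D3(BJ)/def2-SVP raises the barrier, counted from the separated molecules, by 4.3 kcal/mol.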